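Let's begin with what you can read off the drawing, here for the trimethylsilyl member: `C[Si](C)(C)[N:9]=[N+:8]=[N-:4].Clc1ccc([C:7]#[CH:2])cc1>>C[Si](C)(C)[n:9]1[n:8][n:4][cH:2][c:7]1-c1ccc(Cl)cc1`. What sits on the reacting atoms? N9 carries the trimethylsilyl group, C7 carries the chlorophenyl ring, and C2 carries a hydrogen. Now swap the azide for `N#CC[N:9]=[N+:8]=[N-:4]`, where a cyanomethyl group stands on N9. The alkyne `[CH:2]#[C:7]c1ccc(Cl)cc1` stays the same. Where, then, is the one change? It sits directly on a reacting atom: N9-C7 forms, and N4-C2 forms in the same step.

What should that change do? The forecaster reasoned that the cyano group would pull electron density away inductively and make its azide a better acceptor toward the alkyne. The forecaster expected the trimethylsilyl group to donate toward nitrogen and leave its azide a poorer acceptor. It also expected the broad silyl group to press against the chlorophenyl ring at the forming bond, while the slim cyanomethyl chain could swing away. The forecaster concluded that both effects would point the same way and that the cyanomethyl azide would have the lower barrier. It also guessed a size for the gap between the two barriers.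

The setting, unless another is named: electronic energy, ωB97M-V/def2-TZVP//B3LYP-D3(BJ)/def2-SVP, the gas phase, with a barrier measured from the separated molecules. The blind forecast that the cyanomethyl member would have the lower barrier holds: the barrier in electronic energy above the separated molecules at ωB97M-V/def2-TZVP//B3LYP-D3(BJ)/def2-SVP in the gas phase for the cyanomethyl member, 17.7 kcal/mol, is lower than that for the trimethylsilyl member, 20.8 kcal/mol. On the size of the gap, the blind forecast of 3.0 kcal/mol for the gap by which the cyanomethyl member would lie below the other, both barriers taken in electronic energy above the separated molecules at ωB97M-V/def2-TZVP//B3LYP-D3(BJ)/def2-SVP in the gas phase, came out 0.1 kcal/mol too small, which counts as a hit. Set the two members side by side and the barrier in electronic energy above the separated molecules at ωB97M-V/def2-TZVP//B3LYP-D3(BJ)/def2-SVP in the gas phase of the trimethylsilyl member lies 3.1 kcal/mol above that of the cyanomethyl member.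

Now you go to the two transition states. Which bond do you ask about? Start at the changed atom, with N9-C7. N9-C7 at the transition state of the cyanomethyl member, 2.27 Å, is longer than that bond at the transition state of the trimethylsilyl member, 2.22 Å. Then go to the terminal nitrogen: N4-C2 at the transition state of the trimethylsilyl member, 2.06 Å, is shorter than that bond at the transition state of the cyanomethyl member, 2.11 Å. How do the two new bonds compare inside one member? For the cyanomethyl azide, N9-C7 at the transition state of the cyanomethyl member, 2.27 Å, is longer than N4-C2, 2.11 Å. For the trimethylsilyl azide, N9-C7 at the transition state of the trimethylsilyl member, 2.22 Å, is longer than N4-C2, 2.06 Å.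

How far has each bond come? By bond order is meant the Wiberg bond order in the IAO basis, at B3LYP-D3(BJ)/def2-SVP. With that meaning in mind, the two members are about the same in the share of its change in bond order that N9-C7 has made and the share of its change in bond order that N4-C2 has made, all at the transition state. You can also place the saddle point on the path: the transition state is early in both members.

And where does the step end? Look at the triazole products, `C[Si](C)(C)n1nncc1-c1ccc(Cl)cc1` and `N#CCn1nncc1-c1ccc(Cl)cc1`: the reaction energy in electronic energy between the separate, relaxed molecules of the two sides at ωB97M-V/def2-TZVP//B3LYP-D3(BJ)/def2-SVP in the gas phase for the cyanomethyl member, -73.1 kcal/mol, is lower than that for the trimethylsilyl member, -66.1 kcal/mol. Finally, look at a second pair of barriers: the barrier in electronic energy above the separated molecules at B3LYP-D3(BJ)/def2-SVP in the gas phase for the cyanomethyl member, 11.7 kcal/mol, is lower than that for the trimethylsilyl member, 14.8 kcal/mol.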